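The reacting carbons stand next to each other in `CC(=O)c1ccc([C@@H:4]([F:3])[CH2:8][SiH3:6])cc1`: C4, a stereocentre, bears F3, one hydrogen and a benzene ring, while C8 is a methylene carbon bearing Si6, the silicon of a silyl group with three hydrogens. Para to C4 on that ring stands an acetyl group. The step as drawn is `CC(=O)c1ccc([C@@H:4]([F:3])[CH2:8][SiH3:6])cc1>>CC(=O)c1ccc([CH:4]=[CH2:8])cc1.[F:3][SiH3:6]`. The step drawn here, read from left to right, is a four-centre beta-elimination of a 2-substituted ethylsilane. The left side holds one molecule and the right side holds two, and formal charges stand on neither side. The organic product, `[CH2:8]=[CH:4]c1ccc(C(C)=O)cc1`, is a styrene whose vinyl group consists of C4 and C8. The other product, `[F:3][SiH3:6]`, is fluorosilane, in which Si6 is bonded to F3 and three hydrogens. The one new bond is Si6-F3. F3 passes from C4 to Si6. The bonds that are gone are Si6-C8 and C4-F3. C8-C4 rises to a double bond. The stereocentre at C4 is gone on the product side.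

Both levels are run on one set of geometries, from B3LYP-D3(BJ)/def2-SVP; the energies are electronic, in the gas phase; by reaction energy is meant the difference between the separate, relaxed molecules of the two sides. The reaction energy of this step is -9.8 kcal/mol at B3LYP-D3(BJ)/def2-SVP, -19.2 kcal/mol at B3LYP-D3(BJ)/def2-TZVP; that is a shift of -9.4 kcal/mol. For this class (158 counted steps), the same change of level shifts the reaction energy by -4.9 kcal/mol in the median, by -9.4 kcal/mol to -3.4 kcal/mol in eight of ten; among those counted, this step lies at the lower end of that span. For a further step in this class, the estimate of the reaction energy at B3LYP-D3(BJ)/def2-TZVP is the value at B3LYP-D3(BJ)/def2-SVP less 4.9 kcal/mol, give or take 4.5 kcal/mol, as far as that span reaches from the median; it is the shift's spread that the margin measures: how near either level comes to the true value is another matter. Applied to this step, the rule turns -9.8 kcal/mol into -14.7 kcal/mol (less 4.9 kcal/mol); the calculation at B3LYP-D3(BJ)/def2-TZVP has -19.2 kcal/mol; 4.5 kcal/mol apart, inside the margin.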